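Which bonds change in the step `COC(=O)Oc1cc[c:3]([O:1]/[C:2](C(F)(F)F)=[N:6]/C)cc1>>COC(=O)Oc1cc[c:3]([N:6](C)[C:2](C(F)(F)F)=[O:1])cc1`, and what sits at the reacting atoms on each side? C3-N6 forms. C3-O1 breaks. The step drawn here, read from left to right, is a Chapman rearrangement. The reactant is an aryl imidate. Its benzene ring carries O1 at C3, and O1 links the ring to C2, the central carbon of the imidate unit. C2 bears a trifluoromethyl group and stands in a double bond to N6, and N6 carries a methyl group. The ring carbon para to C3 bears an oxygen atom that joins the ring to a methyl carbonate group. C3 itself has two ring neighbours, and each of these is a ring carbon with a hydrogen atom. The product is a trifluoroacetamide and an isomer of the reactant. C3 passes from O1 to N6, and both of these atoms are bonded to C2 on each side of the step. N6 has three carbon partners in the product: the ring carbon C3, the methyl carbon and C2. O1-C2 rises to a double bond. C2-N6 drops to a single bond. O1 has C2 as its sole partner and is the carbonyl oxygen of the amide. C2 is the carbonyl carbon, bonded to O1, N6 and the carbon of the trifluoromethyl group. Neither molecule carries a formal charge.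

By reaction energy is meant the difference between the reactant and the product, each at its lowest located minimum; all energies are electronic energies in the gas phase; the geometries come from B3LYP-D3(BJ)/def2-SVP and stay the same at both levels. This step's reaction energy reads -19.6 kcal/mol at B3LYP/def2-SVP and -21.9 kcal/mol at B3LYP-D3(BJ)/def2-SVP; that is a shift of -2.3 kcal/mol. In this class, with 151 steps counted, the shift has its median at -2.4 kcal/mol; -3.4 kcal/mol to -1.7 kcal/mol holds eight of ten; among those counted, this step lies inside that span. On a further step of the class, the reaction energy at B3LYP-D3(BJ)/def2-SVP is estimated as the one at B3LYP/def2-SVP less 2.4 kcal/mol, allowing 1.0 kcal/mol, as far as that span reaches from the median; the margin is on the shift between the two levels alone, not on how accurate either level is. Worked on this step, -19.6 kcal/mol less 2.4 kcal/mol makes -22.0 kcal/mol, against -21.9 kcal/mol at B3LYP-D3(BJ)/def2-SVP; the difference, 0.1 kcal/mol, is inside the margin.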